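`COC(=O)[C:9](/[CH:8]=[N:5]/C(C)C)=[N+:2]=[N-:1]`

The groups beside the reacting atoms can be read straight off the drawing: a methyl ester group sits on C9, a hydrogen on C8, and an isopropyl group on N5: `COC(=O)[C:9](/[CH:8]=[N:5]/C(C)C)=[N+:2]=[N-:1]>>COC(=O)[c:9]1[cH:8][n:5](C(C)C)[n:1][n:2]1`. The step drawn here, read from left to right, is a ring closure of an alpha-diazoimine to a 1,2,3-triazole.

On the left stands an open-chain molecule. C9 carries the diazo group, with N2 bonded to C9 and N1 as the terminal nitrogen; N2 is drawn with a positive formal charge and N1 with a negative formal charge. C9 is also joined to C8, and C8 is double-bonded to N5, the imine nitrogen. On the right stands the triazole, a neutral five-membered ring made of C9, C8, N5, N1 and N2, with no formal charge on any of its atoms. The new bond is N5-N1, which joins the imine nitrogen to the terminal nitrogen of the diazo group and closes the ring. The drawing shows no bond lost between any two atoms. Within the ring, C8-C9 gains double-bond character, and N5-C8 and C9-N2 each drop to a single bond. N5 ends up bonded to C8, N1 and the isopropyl group.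

All energies are electronic energies in the gas phase; a reaction energy is the difference between the reactant and the product, each at its lowest located minimum; one set of geometries, optimised at B3LYP-D3(BJ)/def2-SVP, serves both levels. This step's reaction energy reads -18.0 kcal/mol at B3LYP-D3(BJ)/def2-SVP and -15.5 kcal/mol at B3LYP-D3(BJ)/def2-TZVP, a shift of +2.5 kcal/mol. Within the class, over 92 counted steps, the median shift is +2.3 kcal/mol and eight of ten fall between +1.9 kcal/mol and +2.8 kcal/mol; this step, one of those counted, lies inside that span. For a further step in this class, the class's rule gives that step's reaction energy at B3LYP-D3(BJ)/def2-TZVP as the one at B3LYP-D3(BJ)/def2-SVP plus 2.3 kcal/mol; 0.5 kcal/mol is the margin, as far as that span reaches from the median; such a margin covers the move from one level to the other and says nothing of the error left at the second. Applied to this step, the rule turns -18.0 kcal/mol into -15.7 kcal/mol (plus 2.3 kcal/mol); at B3LYP-D3(BJ)/def2-TZVP the calculation gives -15.5 kcal/mol; the difference, 0.2 kcal/mol, is inside the margin.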